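`CC(=O)[C:6](C)=[N+:2]=[N-:4].FC(F)[C:8]#[CH:1]>>CC(=O)[C@:6]1(C)[N:2]=[N:4][CH:1]=[C:8]1C(F)F`

`CC(=O)[C:6](C)=[N+:2]=[N-:4].N#CC[C:8]#[CH:1]>>CC(=O)[C@@:6]1(C)[N:2]=[N:4][CH:1]=[C:8]1CC#N`

The pair shown is made of two reactions of a single class: from left to right as drawn, a 1,3-dipolar cycloaddition of a diazo compound to an alkyne each time.

Single change: the group on C8 is difluoromethyl in the difluoromethyl member and cyanomethyl in the cyanomethyl member. Left-hand side, both members: two molecules. One is the diazo compound, with C6 carrying a methyl and an acetyl group and joined to the chain N2 and N4, formal plus on N2, formal minus on N4. The other is a terminal alkyne, triple bond C8-C1, hydrogen on C1, the varied group on C8. Right-hand side: one molecule with a ring of five atoms, C6, N2, N4, C1, C8. Two bonds form, C6-C8 and N4-C1. Nothing drawn breaks outright. C6-N2 drops to a single bond, C8-C1 drops from a triple to a double bond, and the formal charges on N2 and N4 are gone. Now the varied group. In both members, on both sides, it is bonded directly to C8, an atom whose bonds change: the alkyne carbon on the left, and on the right a ring carbon joined to C6 through the new bond. In the difluoromethyl member the carbon on C8 carries the two fluorines. In the cyanomethyl member a methylene stands on C8 and the cyano group sits one carbon further off.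

Gas phase and electronic energy are common to the four reaction energies; reactants and products keep the structures optimised at B3LYP-D3(BJ)/def2-SVP, at whichever level their energy is computed; lower means more negative or less positive, and a lower member is named only where the two differ by more than 1.0 kcal/mol; both reaction energies are defined alike: the difference between the separate, relaxed molecules of the two sides, with the left-hand side subtracted.

Taken at B3LYP-D3(BJ)/def2-SVP, the reaction energy is -51.5 kcal/mol in the difluoromethyl member's case and -49.7 kcal/mol in the cyanomethyl member's; the difference comes to 1.8 kcal/mol, and the lower value belongs to the difluoromethyl member.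

The difluoromethyl member has a reaction energy of -53.6 kcal/mol at ωB97M-V/def2-TZVP, the cyanomethyl member one of -52.6 kcal/mol: too close to call, the difference being 1.0 kcal/mol.

The difference, the cyanomethyl member's reaction energy less the difluoromethyl member's, is what a formal exchange would cost or give: the cyanomethyl member's reaction forwards together with the difluoromethyl member's backwards.

Putting ωB97M-V/def2-TZVP in place of B3LYP-D3(BJ)/def2-SVP shifts the difluoromethyl member's reaction energy by -2.1 kcal/mol and the cyanomethyl member's by -2.9 kcal/mol; with its sign, the difference is +1.8 kcal/mol before and +1.0 kcal/mol after the change, 0.8 kcal/mol apart.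

Within the class (329 counted pairs from 315 reactions), a reaction energy shifts by 2.5 kcal/mol in the median, a difference by 0.5 kcal/mol (sizes only); eight in ten differences change by 1.6 kcal/mol at most; for the 261 pairs that can be ranked at B3LYP-D3(BJ)/def2-SVP, the ranking at ωB97M-V/def2-TZVP is the same in 236, reversed in 6 and too close to call in 19; this pair was itself counted.

If the pair is a new one of this class, carry the difference at B3LYP-D3(BJ)/def2-SVP over unchanged; eight times out of ten the difference at ωB97M-V/def2-TZVP lies within 1.6 kcal/mol of that; in 236 of the 261 ranked pairs the lower member stays the same; for a single reaction energy the median shift is 2.5 kcal/mol, two times the difference's 0.5 kcal/mol or more; agreement between the two settings is counted; the accuracy of either level is a separate matter.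

For this pair the rule is off by 0.8 kcal/mol, a miss within the 1.6 kcal/mol that covers eight pairs in ten; the ranking that can be given at B3LYP-D3(BJ)/def2-SVP, with the difluoromethyl member lower, is too close to call at ωB97M-V/def2-TZVP.

How often such an estimate holds was counted on some computed cases of the class; for further cases it may hold less often.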